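The first thought on seeing `C/[C:9]([CH3:3])=[S+:5]/[C-:4](C#N)C#N>>C[C:9](=[CH2:3])[S:5][CH:4](C#N)C#N` was of a hydrogen on the move.

The step drawn here, read from left to right, is a 1,4-shift of a hydrogen in a thiocarbonyl ylide, from an alkyl group on one ylide carbon to the other ylide carbon, giving a vinyl sulfide.

Which bonds have to change? In the reactant, S5 carries a formal positive charge and a double bond to C9. C4, bonded to S5, carries a formal negative charge and two cyano groups. C9 also bears two methyl groups, and C3 is the carbon of one of them. The H3-C3 bond breaks and the H3-C4 bond forms in the same step. C3-C9 rises to a double bond, and C9-S5 drops to a single bond. S5 and C4 both end with no formal charge.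

How high should the barrier be? The forecaster reasoned that the two cyano groups would make C4 a weak base. It expected that base to pull the proton from the methyl group reluctantly, and that should raise the barrier. The forecaster mistakenly judged that the methyl hydrogens would be acidic in no ordinary sense, when in fact the adjacent C9-S5 double bond, with its positive sulfur, acidifies them. It reasoned that their removal should depend on the driving force from the new carbon-carbon double bond and the collapse of the charge separation. The cyclic path should also allow a reasonably linear transfer of the hydrogen. The forecaster inferred a figure for the barrier from these arguments.

What should the saddle point look like? The forecaster reasoned that the release of charge separation should push the transition state toward the reactant side. It also reasoned that a hydrogen moving between two carbons should stay roughly midway, with both partial bonds stretched. It expected H3-C3 to be slightly shorter than H3-C4. It judged the transition state central.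

How high is the climb in the calculation? Unless something else is named, an energy here is an electronic energy at ωB97M-V/def2-TZVP on geometries from B3LYP-D3(BJ)/def2-SVP in the gas phase, and a barrier is counted from the reactant at its lowest located minimum. The balance of the step comes to a -16.3 kcal/mol reaction energy in electronic energy between the separate, relaxed molecules of the two sides at ωB97M-V/def2-TZVP//B3LYP-D3(BJ)/def2-SVP in the gas phase. Keeping the structures of the saddle point and of the minima on both sides as B3LYP-D3(BJ)/def2-SVP gave them, the barrier in electronic energy above the reactant at its lowest located minimum in the gas phase is 22.0 kcal/mol at B3LYP-D3(BJ)/def2-SVP, 20.4 kcal/mol at PBE0-D3(BJ)/def2-SVP, 21.3 kcal/mol at ωB97X-D/6-311+G(d,p), 23.8 kcal/mol at ωB97X-D/def2-TZVP and 22.4 kcal/mol at ωB97M-V/def2-TZVP. The blind forecast of 25.0 kcal/mol for the barrier in electronic energy above the reactant at its lowest located minimum at ωB97M-V/def2-TZVP//B3LYP-D3(BJ)/def2-SVP in the gas phase lies 2.6 kcal/mol over the calculated value.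

What do continuum media do to that climb? Going from the gas phase to the SMD (solvation model based on density) continuum model of toluene at B3LYP-D3(BJ)/def2-SVP, in electronic energy, raises the barrier, counted from the reactant at its lowest located minimum, by 1.4 kcal/mol. Going from the gas phase to the SMD (solvation model based on density) continuum model of acetonitrile at B3LYP-D3(BJ)/def2-SVP, in electronic energy, raises the barrier, counted from the reactant at its lowest located minimum, by 2.7 kcal/mol.

Where does the hydrogen stand at the saddle point? The calculation starts from H3-C3 at 1.10 Å at the reactant end of the path. The optimised saddle point has H3-C3 at 1.40 Å at the transition state. The forecast of 1.36 Å for H3-C3 is 0.04 Å shorter than the calculated value and counts as a hit.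

On the other side of the hydrogen, the computed path arrives at H3-C4 at 1.10 Å at the product end of the path. The saddle point has H3-C4 at 1.51 Å at the transition state. The forecast of 1.45 Å for H3-C4 is 0.06 Å shorter than the calculated value and counts as a hit. H3-C3 at the transition state, 1.40 Å, is shorter than H3-C4, 1.51 Å.

How far have the bonds come? The charges are IAO charges and the bond orders are of Wiberg's kind, in the IAO basis, at B3LYP-D3(BJ)/def2-SVP. The saddle point carries H3-C3 with a bond order of 0.47 at the transition state and H3-C4 with a bond order of 0.39. The two bonds at C9 appear there as well, with C3-C9 with a bond order of 1.43 and C9-S5 with a bond order of 1.26. The path has a single stage, and along the path H3-C3 and H3-C4 change together. H3-C3 has made 49% of its change in bond order at the transition state, and H3-C4 has made 43% of its change in bond order. The two forming and breaking bonds have made 46% of their change in bond order on average. The blind forecast that the transition state would be central holds: the transition state is central.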